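Handed the step `CC(=O)OC[C:6]1=[C:1](C)[O:9][C:7](=[O:3])[C:10]1=[O:8]>>CC(=O)OC[C:6]([C:1](C)=[O:9])=[C:10]=[O:8].[C-:7]#[O+:3]`, the forecaster pictured C7 leaving with O3 as both its ring bonds were cut in the same step. The step drawn here, read from left to right, is a loss of carbon monoxide from a furan-2,3-dione to an alpha-oxoketene.

What has to be known before anything else is how the atoms are joined. The reactant is drawn with a five-membered ring. Its members run C6, C1, O9, C7, C10 and back to C6. C7 carries O3 and stands between O9 and C10, while C10 carries O8. C6 bears the acetoxymethyl group and C1 a methyl group. On the right of the arrow, O9-C7 and C7-C10 break, and C7 and O3 stand apart as carbon monoxide. In the drawing, C7-O3 rises to a triple bond, C10-C6 rises to a double bond, C6-C1 drops to a single bond and O9-C1 rises to a double bond, which leaves a ketone at C1 and a ketene at C10.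

What would set the height of the climb? The forecaster reasoned that the release of a very stable diatomic would pull the step forward, and it expected resistance from breaking two sigma bonds at once. The forecaster inferred a figure for the barrier from that balance. The forecaster judged O9-C7 to be the weaker and more polarised bond, and it expected that bond to be the longer of the two at the saddle. The forecaster reasoned that bond reorganisation would govern the barrier, and it pictured a saddle roughly midway along the path with both bonds clearly stretched.

All of that needs testing, one item at a time. Which distance comes up for inspection? Take O9-C7. The optimised structures have an O9-C7 distance of 1.39 Å at the reactant end of the path and an O9-C7 distance of 2.13 Å at the transition state. The forecast of 1.97 Å for O9-C7 is 0.16 Å shorter than the calculated value.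

And on the other side of C7? Here the structures have a C7-C10 distance of 1.55 Å at the reactant end of the path and a C7-C10 distance of 2.17 Å at the transition state. The forecast of 1.78 Å for C7-C10 is 0.39 Å shorter than the calculated value.

A distance is one measure of a bond, and the next measure needs a definition: by bond order is meant the Wiberg bond order in the IAO basis, by charge the IAO charge, at B3LYP-D3(BJ)/def2-SVP. The bond order of C7-C10 at the transition state, 0.29, is larger than that of O9-C7, 0.21. Set against the whole change along the path, O9-C7 stands at 78% of its change in bond order at the transition state, and C7-C10 stands at 67% of its change in bond order. On average the two breaking bonds stand at 72% of their change in bond order, with a synchronicity of 0.92 at the transition state. The blind forecast that the transition state would be central does not hold: this is a late transition state.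

Does anything interrupt the path on its way there? The path runs in one stage.

The bonds that remain in the ring skeleton deserve a check as well. At the saddle point the calculation has a bond order of 1.65 for O9-C1 at the transition state, a bond order of 1.14 for C6-C1 and a bond order of 1.44 for C10-C6. The two carbon-oxygen bonds outside the ring come with a bond order of 2.41 for C7-O3 and a bond order of 1.99 for C10-O8.

One question stays open: how high is the climb? Some terms have to be fixed before any energy can mean anything: unless something else is named, an energy here is an electronic energy with zero-point energy at ωB97M-V/def2-TZVP on geometries from B3LYP-D3(BJ)/def2-SVP in the gas phase, and a barrier is counted from the minimum at the reactant end of the path. Start with the two ends of the step, where the optimised minima give a reaction energy in electronic energy with zero-point energy between the minima at the two ends of the path at ωB97M-V/def2-TZVP//B3LYP-D3(BJ)/def2-SVP in the gas phase that comes to 11.1 kcal/mol. For the climb itself, the path has a barrier in electronic energy with zero-point energy above the minimum at the reactant end of the path at ωB97M-V/def2-TZVP//B3LYP-D3(BJ)/def2-SVP in the gas phase that comes to 27.7 kcal/mol. The blind forecast of 30.0 kcal/mol for the barrier in electronic energy with zero-point energy above the minimum at the reactant end of the path at ωB97M-V/def2-TZVP//B3LYP-D3(BJ)/def2-SVP in the gas phase lies 2.3 kcal/mol over the calculated value.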